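`C[C:6](=O)[C:1](N)=O.C[CH2:7]C`

The bonds that have to be made and broken join the named atoms C1, C6, C7 and H7 of `C[C:6](=O)[C:1](N)=O.C[CH2:7]C>>C[C:6](=O)[CH:7](C)C.N[CH:1]=O`. A class here gathers steps in which the same bonds change; in this step a carbon-carbon bond forms, a carbon-hydrogen bond forms, a carbon-carbon bond breaks and a carbon-hydrogen bond breaks; its fellow members are steps that start from two molecules, from a public data set, recomputed here. Membership goes by the changing bonds and by which of them share an atom, not by what else the molecules bear; the largest member has 10 non-hydrogen atoms. One reactant, `C[C:6](=O)[C:1](N)=O`, holds two adjacent carbonyl carbons. C6 is a ketone carbon: it bears a methyl group and a doubly bonded oxygen. C1 is an amide carbon: it bears an amino group and a doubly bonded oxygen. A single bond, C1-C6, links the two carbons. The other reactant, `C[CH2:7]C`, is propane. C7 is its central carbon, with two methyl groups and two hydrogens, one of which is H7. No atom of either reactant carries a formal charge as drawn. In the keto amide, C1-C6 breaks; in propane, C7-H7 breaks. C7-C6 forms between the central carbon of propane and the ketone carbon, and H7-C1 forms between the transferred hydrogen and the amide carbon. At the saddle point the reacting atoms C1, C6, C7 and H7 form a ring of four atoms. In the ketone `C[C:6](=O)[CH:7](C)C`, C6 now bears C7 in place of C1, and C7 bears C6 in place of H7. In `N[CH:1]=O`, C1 now bears the former H7 in place of C6. In this class two molecules meet at the saddle point; its barriers here are measured from the separated molecules, at B3LYP-D3(BJ)/def2-SVP, on that level's own geometries and harmonic frequencies, each gas ideal at 1 atm, 298.15 K. To reach a free energy of activation the electronic barrier is corrected for zero-point energy, for thermal enthalpy and, through minus the temperature times its change, for entropy. The electronic barrier of this step, 74.7 kcal/mol, becomes 85.1 kcal/mol in free energy: the correction amounts to +10.4 kcal/mol. Two molecules become one unit at the saddle point, so free motion turns into vibration: the entropy term alone comes to +12.2 kcal/mol. The class is counted over 85 steps: their median correction is +9.8 kcal/mol, and four in five of them fall between +8.4 kcal/mol and +11.1 kcal/mol; the step told here lies inside that range. The rule to carry over: electronic barrier plus 9.8 kcal/mol gives the barrier in free energy, within 1.4 kcal/mol for at least four in five counted steps. 74.7 kcal/mol plus 9.8 kcal/mol makes 84.5 kcal/mol; computed: 85.1 kcal/mol; the gap, 0.6 kcal/mol, lies inside the margin.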